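`c1ccc(nc1-c1ccc(C(N2CCc3cc(OC)c(N4C[C@H](C)[N:2](CCC)[C@@H](C4)C)cc23)=O)c2ccccc21)C.C(=O)([CH2:5][Cl:6])NC`

N2-C5 forms and C5-Cl6 breaks in the step drawn as `c1ccc(nc1-c1ccc(C(N2CCc3cc(OC)c(N4C[C@H](C)[N:2](CCC)[C@@H](C4)C)cc23)=O)c2ccccc21)C.C(=O)([CH2:5][Cl:6])NC>>CCC[N@@+:2]1([CH2:5]C(=O)NC)[C@H](C)CN(c2cc3c(cc2OC)CCN3C(=O)c2ccc(-c3cccc(C)n3)c3ccccc23)C[C@@H]1C.[Cl-:6]`. The drawing shows an SN2 attack on an alkyl halide by a tertiary amine.

What sits on the reacting atoms? The substrate holds a six-membered ring with two nitrogens. N2 is one of them, and it carries a propyl group. Each of its two ring neighbours bears a methyl group. C5 is a methylene carbon between Cl6 and the carbonyl carbon of the methylamide group. In the product N2 carries four carbon substituents and a formal positive charge, and Cl6 stands alone as chloride.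

How long are the two bonds at the saddle point? On the left of the drawn step, the chloroacetamide has C5-Cl6 of length 1.79 Å in the path's first minimum. Between the two sides, the calculation places lengths of 2.07 Å for N2-C5 and 2.38 Å for C5-Cl6 at the saddle point. On the right, the new bond shows N2-C5 measuring 1.51 Å at the product end.

How much of each bond is present in the middle picture? For this question, GFN2-xTB provided charges and Wiberg bond orders. The optimised structure shows an N2-C5 bond order of 0.37 at the saddle and a C5-Cl6 bond order of 0.46.

Which partner gives electrons to the other? The substrate has given up charge at the saddle point, and the chloroacetamide has taken up charge at the transition state.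

How high is the barrier for this step? Coordinates and energies come from OrbMol v2 (a neural network potential). Throughout, counting starts at the complex of both partners, in gas-phase electronic energy, save where noted. The calculation comes to a barrier of 32.1 kcal/mol. The path was traced from one initial conformer. The potential was fitted to ωB97M-V/def2-TZVPD.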